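`C/[N+:9]([O-:3])=[CH:6]/c1cccc(Cl)c1.C[C:7]#[CH:2]>>C[N:9]1[O:3][C:7](C)=[CH:2][C@H:6]1c1cccc(Cl)c1`

`C/[N+:9]([O-:3])=[CH:6]/C1CC1.C[C:7]#[CH:2]>>C[N:9]1[O:3][C:7](C)=[CH:2][C@H:6]1C1CC1`

Each of the two reactions drawn here, read from left to right, is a 1,3-dipolar cycloaddition of a nitrone to an alkyne.

The 3-chlorophenyl member and the cyclopropyl member differ at one position, the group on C6. In the 3-chlorophenyl member that group is a benzene ring with a chlorine atom meta to its point of attachment; in the cyclopropyl member it is a three-membered carbon ring. Either group is joined directly to C6, an atom that gains a bond in the reaction. The rest of the nitrone is common to both members: C6 carries one hydrogen and is double-bonded to N9, N9 bears a methyl group and a formal positive charge, and O3 on N9 bears a formal negative charge. The alkyne in both is propyne, with a hydrogen on C2 and a methyl group on C7. Two bonds form, C6-C2 and O3-C7. No pair of bonded atoms comes apart. C6-N9 drops to a single bond, and C2-C7, drawn triple in propyne, is drawn double in the product. Each product is a neutral five-membered ring of N9, O3, C7, C2 and C6, with methyl groups on N9 and C7 and the varied group on C6, now a stereocentre.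

The zero of both barriers is the separated molecules; each structure is the one optimised in the gas phase, with the solvent model added by a single-point calculation; the barriers are given in electronic energy, all of them at B3LYP-D3(BJ)/def2-SVP; no lower barrier is named where the two lie within 1.0 kcal/mol. For the 3-chlorophenyl member the barrier in the gas phase is 11.7 kcal/mol, for the cyclopropyl member it is 9.5 kcal/mol; the gap is 2.2 kcal/mol, and the lower barrier is the cyclopropyl member's. In a conductor-like polarizable continuum model of toluene the barrier is 14.0 kcal/mol for the 3-chlorophenyl member and 12.0 kcal/mol for the cyclopropyl member: the two lie 2.0 kcal/mol apart, and the cyclopropyl member has the lower barrier. Between the gas phase and the conductor-like model of toluene the two barriers move by +2.3 kcal/mol (the 3-chlorophenyl member) and +2.5 kcal/mol (the cyclopropyl member); with its sign, as the cyclopropyl member's barrier less the 3-chlorophenyl member's, the gap reads -2.2 kcal/mol and then -2.0 kcal/mol: a move of 0.2 kcal/mol. Across 266 counted pairs of 274 reactions in this class, by size, the median move is 2.2 kcal/mol for a barrier and 0.2 kcal/mol for a gap, and eight gaps of ten move by 0.4 kcal/mol or less; 183 of the pairs have a gap that is called in the gas phase: in the conductor-like model of toluene the order is kept in 173 of these, turned round in none and too close to call in 10; the count takes in this pair too. For a further pair of this class, the gap in the gas phase stands for the gap in the conductor-like model of toluene, give or take 0.4 kcal/mol in eight cases of ten; the barriers themselves move at least twice as far: 2.2 kcal/mol in the median against 0.2 kcal/mol; none of these numbers says how accurate the continuum model is. The gap of this pair moves by 0.2 kcal/mol, which lies within the 0.4 kcal/mol that covers eight cases of ten; the cyclopropyl member has the lower barrier in the gas phase and in the conductor-like model of toluene alike: the order holds.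

How often such an estimate holds was counted on some computed cases of the class; for further cases it may hold less often.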